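`[Pd+:6]([c:5]1c(cccc1C(=O)c1ccc(cc1)OCC(Nc1cccnc1)=O)F)(<-[P:4](C)(C)C)<-[OH:1][B-:3](O)([c:2]1ccc(cc1)F)O`

The para-fluorophenyl ring sits on B3 through C2 and the ring with the ketone and a fluorine sits on Pd6 through C5, and your question was how the ring on boron crosses to the metal. Here is the step: `[Pd+:6]([c:5]1c(cccc1C(=O)c1ccc(cc1)OCC(Nc1cccnc1)=O)F)(<-[P:4](C)(C)C)<-[OH:1][B-:3](O)([c:2]1ccc(cc1)F)O>>[Pd:6]([c:5]1c(cccc1F)C(c1ccc(OCC(=O)Nc2cccnc2)cc1)=O)(<-[OH:1][B:3](O)O)(<-[P:4](C)(C)C)[c:2]1ccc(F)cc1`

The step is the transmetalation of an aryl boronate to palladium. Pd6-C2 forms and C2-B3 breaks. The origin of geometries and energies is OrbMol v2 (a neural network potential). At the start C2 is bound to B3 and already reaches the fourth site on Pd6. Pd6 holds C5 and O1, and O1 also sits on B3 beside hydroxyl groups. The phosphine is trimethylphosphine, bound through P4.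

Before any number existed, the forecaster saw a cationic, electron-poor palladium, carrying only one aryl group, a small donating phosphine and the neutral-like O1, facing a tetrahedral anionic boron whose C2 aryl group was already a good carbon nucleophile. The fluorine and the ketone on the C5 ring seemed to pull further density from the metal, which helped the transfer, while the para fluorine on the migrating ring hardly weakened its ipso carbon. With C2 already touching Pd6 and the O1 bridge holding boron near, the forecaster pictured a compact shift in which C2 slid under the metal as B3 relaxed toward planarity. Little reorganization seemed necessary, yet the phosphine opposite and the strain of the small ring argued for a real but modest barrier. The forecaster judged the step clearly downhill, as charge separation vanished in the gas phase and a strong metal-carbon bond replaced a weakened carbon-boron bond, though the weakly held boric acid opposite a strongly donating aryl group limited the gain. At the transition state the forecaster placed C2 bridging both centres, with Pd6-C2 near its final value but still stretched and C2-B3 drawn well past its normal length.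

Here is what came out. The potential was trained to match ωB97M-V in def2-TZVPD. Around Pd6, C2 faces P4 and O1 faces C5 in the transition state. Pd6-C2 passes from 2.32 Å through 2.16 Å at the transition state to 2.03 Å. On the forming bond at the transition state the forecaster gave 2.22 Å, which is 0.06 Å too long. C2-B3 is 1.65 Å in the form it leaves and 1.98 Å in the transition structure. The guess for the breaking bond at the transition state, 1.93 Å, turned out 0.05 Å too short. B3-O1 is 1.59 Å in the form it leaves, 1.49 Å in the transition state and 1.39 Å in the form it reaches. Pd6-O1 runs from 2.10 Å in the form it leaves to 2.13 Å at the transition state. The total of the angles between the oxygens at B3 is 329° in the form it leaves, 341° at the saddle point and 360° in the form it reaches. At the transition state the angle C5-Pd6-O1 comes to 172°; it is 174° in the form it leaves and 175° in the form it reaches.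

Numbers mean gas-phase electronic energy, measured from the starting minimum. The calculation gives a 9.2 kcal/mol barrier. The path was followed from a single starting conformer. The forecast of 10.0 kcal/mol for the barrier proved 0.8 kcal/mol too high. The second minimum sits 10.1 kcal/mol below the first, which leaves a barrier of 19.3 kcal/mol for the way back. The guess for the end minus the start, -20.0 kcal/mol, proved 9.9 kcal/mol too low. This is one step of the cycle, from a complex treated as already formed.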